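Look at the two molecules with me, and read what is drawn. One is `[CH2:3]=[N+:6]=[N-:5]`: a methylene end, C3, joined to N6, which bears the positive formal charge, and then N5 at the other end with the negative one. The other is `CS(=O)(=O)/[CH:8]=[CH:4]/C`: a carbon-carbon double bond whose C8 bears the methylsulfonyl group and whose C4 bears a methyl group, the two groups drawn trans across the double bond.

What has to happen to reach `CS(=O)(=O)[C@@H:8]1[CH2:3][N:6]=[N:5][C@H:4]1C`? Two bonds form. C3-C8 is a new bond from the methylene end to the carbon with the sulfonyl group. N5-C4 is a new bond from the terminal nitrogen to the carbon with the methyl group. In the same step C8-C4 drops to a single bond, and C3-N6 drops to a single bond as well. The formal charges on the two nitrogens are gone in the product, whose ring counts five members as drawn.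

And the saddle point? There the reacting atoms C3, N6, N5, C4 and C8 form a ring of five atoms. The saddle point and the minima on both sides of it were optimised at B3LYP-D3(BJ)/def2-SVP in the gas phase; every other level you will meet today is a single point on those geometries.

Now the questions you need to carry with you. How high is the barrier at the level of the geometries? What number does each of the other levels give for this same saddle point? Which way does each of them shift it, and by how much?

Before any number, you need the convention: barriers are counted from the separated molecules; unless something else is named they are given in electronic energy, in the gas phase, at B3LYP-D3(BJ)/def2-SVP.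

You start with the barriers, one level after another: the barrier in electronic energy above the separated molecules in the gas phase, always with the saddle point and the minima on both sides as optimised at B3LYP-D3(BJ)/def2-SVP, comes to 5.1 kcal/mol at B3LYP-D3(BJ)/def2-SVP, 9.7 kcal/mol at B3LYP-D3(BJ)/def2-TZVP, 11.5 kcal/mol at M06-2X/def2-TZVP and 11.0 kcal/mol at ωB97X-D/6-311+G(d,p).

The reaction energies get their own moment. For the level of the geometries the calculation finds a -37.2 kcal/mol reaction energy in electronic energy between the separate, relaxed molecules of the two sides at B3LYP-D3(BJ)/def2-SVP in the gas phase. Next you have a -31.2 kcal/mol reaction energy in electronic energy between the separate, relaxed molecules of the two sides at B3LYP-D3(BJ)/def2-TZVP//B3LYP-D3(BJ)/def2-SVP in the gas phase. Then comes a -36.9 kcal/mol reaction energy in electronic energy between the separate, relaxed molecules of the two sides at M06-2X/def2-TZVP//B3LYP-D3(BJ)/def2-SVP in the gas phase. The remaining level gives a -40.9 kcal/mol reaction energy in electronic energy between the separate, relaxed molecules of the two sides at ωB97X-D/6-311+G(d,p)//B3LYP-D3(BJ)/def2-SVP in the gas phase.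

Now the shifts of the barrier, in the same order of levels. Set against B3LYP-D3(BJ)/def2-SVP, B3LYP-D3(BJ)/def2-TZVP//B3LYP-D3(BJ)/def2-SVP raises the barrier, counted from the separated molecules, by 4.6 kcal/mol, both in electronic energy in the gas phase. Set against B3LYP-D3(BJ)/def2-SVP, M06-2X/def2-TZVP//B3LYP-D3(BJ)/def2-SVP raises the barrier, counted from the separated molecules, by 6.4 kcal/mol, both in electronic energy in the gas phase. Set against B3LYP-D3(BJ)/def2-SVP, ωB97X-D/6-311+G(d,p)//B3LYP-D3(BJ)/def2-SVP raises the barrier, counted from the separated molecules, by 5.9 kcal/mol, both in electronic energy in the gas phase.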